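Notes to self: which bonds have to be made and broken in `COc1ccc([N+:8]([CH-:6][C:4](C)=[CH2:1])=[CH2:2])cc1>>COc1ccc([N:8]2[CH:6]=[C:4](C)[CH2:1][CH2:2]2)cc1`?

The step drawn here, read from left to right, is a 1,5-electrocyclisation of a C-vinyl azomethine ylide.

The new bond is C2-C1, and it joins the two methylene ends of the reactant. No atom pair on the left comes apart on the right; what changes elsewhere is bond order as drawn. N8-C2 drops to a single bond. C4-C1 drops to a single bond as well, and C6-C4 rises to a double bond.

On the left is an open-chain molecule with two formal charges. N8 carries the plus charge and has three partners: a para-methoxyphenyl group, the methylene carbon C2 through a double bond, and C6 through a single bond. C6 is a CH carbon with the minus charge, and its other neighbour is C4. That carbon bears a methyl group and has its double bond to the methylene carbon C1.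

On the right is a neutral molecule with a five-membered ring. The ring runs N8, C6, C4, C1, C2 and back to N8. Here C6 is a vinylic CH, C1 and C2 are adjacent methylene carbons, and N8 has single bonds to all three of its partners.

Each reaction energy is taken between the reactant and the product, each at its lowest located minimum; the geometries come from B3LYP-D3(BJ)/def2-SVP and stay the same at both levels; the comparison is of electronic energies in the gas phase.

This step's reaction energy is -43.1 kcal/mol at B3LYP-D3(BJ)/def2-SVP and -47.0 kcal/mol at ωB97M-V/def2-TZVP; the shift is -3.9 kcal/mol.

Within the class, over 124 counted steps, shifts run from -8.1 kcal/mol to -3.9 kcal/mol in eight cases of ten, with a median of -6.4 kcal/mol; among those counted, this step lies at the upper end of that span.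

For a further step in this class, its reaction energy at B3LYP-D3(BJ)/def2-SVP less 6.4 kcal/mol stands for the one at ωB97M-V/def2-TZVP; 2.5 kcal/mol is the margin, that span's farthest reach from its median; the margin tells how well the one level can stand in for the other in this class, not how accurate either is.

Applied to this step, the rule turns -43.1 kcal/mol into -49.5 kcal/mol (less 6.4 kcal/mol); the value computed at ωB97M-V/def2-TZVP is -47.0 kcal/mol; the difference, 2.5 kcal/mol, is inside the margin.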